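Question: for the cycloaddition of `C=[N+](C)[N-]C(C)=O` to `CC#CCO`, which numbers can all be quoted as "the barrier" of the one saddle point?

Answer. Read the structures as drawn. In `CC(=O)[N-:3][N+:4](C)=[CH2:7]` the negatively charged N3 bears an acetyl group, the positively charged N4 bears a methyl group, and C7 is an unsubstituted methylene end. In `C[C:1]#[C:8]CO` C1 carries a methyl group and C8 a hydroxymethyl group. The product `CC(=O)[N:3]1[N:4](C)[CH2:7][C:1](C)=[C:8]1CO` is a five-membered ring. Two bonds form: C7-C1 forms and N3-C8 forms. C7-N4 drops to a single bond, and the triple bond C1-C8 is drawn double in the product. How high is the saddle point, and how does the answer depend on what is counted?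

A convention comes before any number: energies are given in electronic energy at ωB97M-V/def2-TZVP//B3LYP-D3(BJ)/def2-SVP in the gas phase, unless something else is named, and a barrier is counted from the separated molecules. For this step the calculation finds a barrier of 6.8 kcal/mol in electronic energy above the separated molecules at ωB97M-V/def2-TZVP//B3LYP-D3(BJ)/def2-SVP in the gas phase.

Now the kind of energy. With the vibrational ground level included, the result is a barrier of 8.8 kcal/mol in electronic energy with zero-point energy above the separated molecules at ωB97M-V/def2-TZVP//B3LYP-D3(BJ)/def2-SVP in the gas phase. The thermal terms lead to a barrier of 7.7 kcal/mol in enthalpy above the separated molecules at ωB97M-V/def2-TZVP//B3LYP-D3(BJ)/def2-SVP in the gas phase. The next kind is the free energy, computed as a barrier of 23.9 kcal/mol in free energy (harmonic, 1 atm) above the separated molecules at ωB97M-V/def2-TZVP//B3LYP-D3(BJ)/def2-SVP in the gas phase. As for the size of that step, going from electronic energy to free energy (harmonic, 1 atm) at B3LYP-D3(BJ)/def2-SVP in the gas phase raises the barrier, counted from the separated molecules, by 17.1 kcal/mol. Treating the low modes differently yields a barrier of 23.3 kcal/mol in free energy (low modes after Grimme, 1 atm) above the separated molecules at ωB97M-V/def2-TZVP//B3LYP-D3(BJ)/def2-SVP in the gas phase. The standard state of a free energy for dissolved species is the reference concentration of one mole per litre assigned to every species, in place of the reference pressure of an ideal gas. In that standard state the optimised structures give a barrier of 21.4 kcal/mol in free energy (low modes after Grimme, 1 M) above the separated molecules at ωB97M-V/def2-TZVP//B3LYP-D3(BJ)/def2-SVP in the gas phase.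

Now the level of theory, with the structures left untouched: on the geometries optimised at B3LYP-D3(BJ)/def2-SVP, the saddle point's and those of the minima on both sides, the barrier in electronic energy above the separated molecules in the gas phase comes to -0.5 kcal/mol at B3LYP-D3(BJ)/def2-SVP, 5.9 kcal/mol at M06-2X/6-311+G(d,p), 7.9 kcal/mol at M06-2X/def2-TZVP, 3.6 kcal/mol at PBE0-D3(BJ)/def2-TZVP and 6.8 kcal/mol at ωB97M-V/def2-TZVP. Against the geometry's own level, going from B3LYP-D3(BJ)/def2-SVP to PBE0-D3(BJ)/def2-TZVP//B3LYP-D3(BJ)/def2-SVP, in electronic energy in the gas phase, raises the barrier, counted from the separated molecules, by 4.1 kcal/mol. Likewise, going from B3LYP-D3(BJ)/def2-SVP to M06-2X/6-311+G(d,p)//B3LYP-D3(BJ)/def2-SVP, in electronic energy in the gas phase, raises the barrier, counted from the separated molecules, by 6.4 kcal/mol. With the other basis set, going from B3LYP-D3(BJ)/def2-SVP to M06-2X/def2-TZVP//B3LYP-D3(BJ)/def2-SVP, in electronic energy in the gas phase, raises the barrier, counted from the separated molecules, by 8.4 kcal/mol.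

Finally the medium. For acetonitrile, going from the gas phase to a conductor-like polarizable continuum model of acetonitrile at B3LYP-D3(BJ)/def2-SVP, in electronic energy, raises the barrier, counted from the separated molecules, by 3.8 kcal/mol, and going from the gas phase to the SMD (solvation model based on density) continuum model of acetonitrile at B3LYP-D3(BJ)/def2-SVP, in electronic energy, raises the barrier, counted from the separated molecules, by 3.5 kcal/mol. For toluene, going from the gas phase to a conductor-like polarizable continuum model of toluene at B3LYP-D3(BJ)/def2-SVP, in electronic energy, raises the barrier, counted from the separated molecules, by 2.2 kcal/mol, and going from the gas phase to the SMD (solvation model based on density) continuum model of toluene at B3LYP-D3(BJ)/def2-SVP, in electronic energy, raises the barrier, counted from the separated molecules, by 1.8 kcal/mol.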